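`CC(C)CC[S@H+:3][SiH2-:1]`

Si1-H3 has to form and S3-H3 has to break in `CC(C)CC[S@H+:3][SiH2-:1]>>CC(C)CC[S:3][SiH3:1]`. As drawn, from left to right, this step is a shift of a hydrogen from sulfur to silicon in the Lewis adduct of a silylene with a single thiol molecule, the second half of the insertion into the S-H bond, computed in the gas phase. I look at the left side. S3 carries H3, Si1 and the branched alkyl chain, and it is drawn with a formal positive charge. Si1 carries two further hydrogens and a formal negative charge. On the right side both formal charges are gone. Si1 and S3 are neighbours, so H3 travels between two atoms that are already bonded. The chain has no bond that changes in the drawing.

That leaves me with three questions. How far from S3 and Si1 does H3 stand at the saddle point? Has one bond moved further than the other there? What happens to the charges on S3 and Si1? I take them in turn.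

I start with the geometry. The optimised saddle point has lengths of 1.66 Å for Si1-H3 and 1.62 Å for S3-H3 at the transition state, and it carries a single imaginary frequency of 869i cm-1. For scale, I set beside these an S3-H3 distance of 1.36 Å at the reactant end of the path and an Si1-H3 distance of 1.49 Å at the product end of the path.

Now I turn to the progress of the bonds. By bond order is meant the Wiberg bond order in the IAO basis, by charge the IAO charge, at B3LYP-D3(BJ)/def2-SVP. I read Si1-H3 with a bond order of 0.53 at the transition state, S3-H3 with a bond order of 0.45 and Si1-S3 with a bond order of 0.81. Si1-H3 has covered 57% of the way to its product bond order, and S3-H3 has covered 56% of the way to its product bond order. At the transition state, Si1-H3 and S3-H3 are about equally far along. The transition state is central, and the path has a single stage.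

Next come the charges on the two heavy atoms. I begin at the reactant, with a charge of -0.07 e on Si1 at the reactant end of the path and a charge of 0.22 e on S3. At the saddle point I find a charge of 0.16 e on Si1 at the transition state and a charge of -0.03 e on S3.

I move on to the energy. How high is the climb, and where does the step end? Here the level is ωB97X-D/def2-SVP//B3LYP-D3(BJ)/def2-SVP in the gas phase, energies are told in electronic energy and a barrier is measured from the reactant at its lowest located minimum, save where something else is named. The calculation gives a barrier of 17.4 kcal/mol in electronic energy above the reactant at its lowest located minimum at ωB97X-D/def2-SVP//B3LYP-D3(BJ)/def2-SVP in the gas phase. The step ends at the product `CC(C)CCS[SiH3]`, with a reaction energy of -46.4 kcal/mol in electronic energy between the reactant and the product, each at its lowest located minimum at ωB97X-D/def2-SVP//B3LYP-D3(BJ)/def2-SVP in the gas phase.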